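`O=[S@:5]1[CH2:9][C:8](F)=[CH:4][CH2:6][O:7]1>>O=[S:5]=[O:7].F[C:8](=[CH2:9])[CH:4]=[CH2:6]`

`O=[S@@:5]1[CH2:9][CH:8]=[CH:4][CH2:6][O:7]1>>O=[S:5]=[O:7].[CH2:9]=[CH:8][CH:4]=[CH2:6]`

The two reactions shown share their class: either one, taken from left to right as drawn, is a retro-hetero-Diels-Alder loss of sulfur dioxide from a sultine to a diene.

Same in both: the left-hand side is one molecule, a six-membered ring of S5, C9, C8, C4, C6 and O7, and the right-hand side is two molecules, sulfur dioxide and an open-chain diene. C9-S5 and C6-O7 break, which opens the ring and parts S5 and O7 from the carbon chain. C9-C8, C4-C6 and O7-S5 each rise to a double bond, and C8-C4 drops to a single bond. The one change is the group on C8: the fluoro member carries fluorine there, the hydrogen member hydrogen. On the left-hand side that group sits on a ring carbon of the C8-C4 double bond, next to C9, the carbon bonded to S5. On the right-hand side it sits on an inner carbon of the diene, on the C9-C8 double bond.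

A reaction energy is, for both members, the difference between the separate, relaxed molecules of the two sides, left-hand side subtracted from right-hand side; the same structures, optimised at B3LYP-D3(BJ)/def2-SVP, are used for both kinds of energy, and the harmonic frequencies come from that level; two reaction energies within 1.0 kcal/mol of each other are too close to call; otherwise the more negative one is named as the lower; what is compared throughout is the reaction energy at B3LYP-D3(BJ)/def2-SVP in the gas phase; the conditions behind a free energy are an ideal gas at 1 atm for each molecule, and 298.15 K; both reactions split one molecule into two; the entropy gained with the new free motion enters only the free energy, with a minus sign. The fluoro member has a reaction energy of 12.8 kcal/mol in electronic energy, the hydrogen member one of 14.4 kcal/mol; the two differ by 1.6 kcal/mol, with the fluoro member the lower. For the reaction energy in free energy the calculation returns -3.4 kcal/mol for the fluoro member and -1.6 kcal/mol for the hydrogen member: a difference of 1.8 kcal/mol, and the fluoro member lies lower. Subtracting the fluoro member's reaction energy from the hydrogen member's gives the energy of a formal exchange: the hydrogen member's reaction forwards, the fluoro member's backwards. The shifts from electronic energy to free energy are -16.2 kcal/mol (the fluoro member) and -16.0 kcal/mol (the hydrogen member); the difference was +1.6 kcal/mol and becomes +1.8 kcal/mol: a change of 0.2 kcal/mol. Within the class (240 counted pairs from 221 reactions), 0.4 kcal/mol is the median size of a difference's change, 16.3 kcal/mol that of a reaction energy's shift; in eight pairs out of ten the change is 0.7 kcal/mol or less; for the 132 pairs that can be ranked in electronic energy, the ranking in free energy is the same in 121, reversed in none and too close to call in 11; this pair is part of that count. On a further pair from this class, no correction is applied: the difference in electronic energy is taken over in free energy, and eight times out of ten that misses by 0.7 kcal/mol or less; of the 132 ranked pairs the ranking survives in 121; single reaction energies are shifted at least twice as much, 16.3 kcal/mol against 0.4 kcal/mol in the median; the counts compare one setting with the other and give no verdict on the harmonic treatment. This pair's own difference changes by 0.2 kcal/mol between the two settings, within the rule's 0.7 kcal/mol; the ranking is the same both times: the fluoro member lies lower in electronic energy and in free energy.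

How often such an estimate holds was counted on some computed cases of the class; for further cases it may hold less often.

A basis as small as def2-SVP describes oxidised sulfur poorly. On the same geometries the more reliable ωB97M-V/def2-TZVP gives electronic reaction energies of +7.6 kcal/mol for the fluoro member and +8.8 kcal/mol for the hydrogen member.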